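Faced with `O1c2c(cccc2)CC[C@@]1(C)C[N:6](CCC[CH2:1][Br:4])CCCNC1NCCCN=1>>C1C[N+:6](C[C@]2(Oc3ccccc3CC2)C)(CCCNC2=NCCCN2)[CH2:1]C1.[Br-:4]`, the forecaster thought of the charge that would separate.

What happens here is a ring closure in which an amine displaces bromide from its own chain.

What do the structures show? In the reactant, N6 is a neutral tertiary amine, and C1 is the terminal carbon of a four-carbon chain and bears Br4. The product side holds a five-membered ring with a positively charged nitrogen, beside a bromide anion. N6-C1 forms and C1-Br4 breaks.

How high should the barrier be? The forecaster reasoned that charge separation in the gas phase would be the main cost. It expected that cost to push the barrier up. The forecaster argued that the tether would offset part of it by holding N6 near C1. It thought the polar guanidine unit might stabilise the developing bromide through electrostatics if its flexible arm came close. The forecaster guessed a single value for the barrier from this balance.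

What should the transition state look like? The forecaster expected charge separation to make it late. It reasoned that substantial ionic character would mean a strongly stretched carbon-bromine bond. The forecaster argued that late charge separation would require considerable bond formation, and it expected the forming N6-C1 bond to be fairly advanced. The forecaster thought the ring tether would favour a compact approach.

Energies and structures are those of OrbMol v2, a neural network potential. Gas-phase electronic energy is meant, measured from the path's first minimum.

How high does the barrier lie? The calculation yields a barrier of 28.1 kcal/mol. The blind forecast of 24.0 kcal/mol for the barrier was 4.1 kcal/mol too low. The path started from one initial conformer.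

What of the products? The step as drawn comes with a reaction energy that comes to 7.5 kcal/mol between the two end minima, the products staying together as an ion pair.

GFN2-xTB supplied the Wiberg bond orders. How far have the two bonds changed? The calculation reports an N6-C1 bond order of 0.34 at the saddle next to a C1-Br4 bond order of 0.52.

Now the lengths, beginning with the bond that breaks. Here the computed structures give a C1-Br4 separation of 1.96 Å at the start of the path and C1-Br4 measuring 2.54 Å at the saddle point. The guess of 2.55 Å for C1-Br4 proved 0.01 Å too long.

And the bond that forms? The optimised structures have N6-C1 at 1.53 Å at the product end and N6-C1 measuring 2.03 Å in the transition structure. The forecast of 2.05 Å for N6-C1 ended up 0.02 Å too long. The potential imitates ωB97M-V/def2-TZVPD. The uphill reaction energy belongs to the gas phase. A polar solvent stabilises the ammonium and bromide ions, and there such a ring closure runs downhill.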